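Which bonds change in this step, and how far can I carry its barrier from one calculation to another?

Look at the groups on the reacting atoms in the drawing: `C[C:5](=[O:2])/[CH:8]=[CH:6]\[O:4][SiH2:3]c1ccccn1>>C/[C:5]([O:2][SiH2:3]c1ccccn1)=[CH:8]/[CH:6]=[O:4]`. The step drawn here, read from left to right, is a 1,5-shift of a silyl group between the two oxygens of a silyl enol ether of a 1,3-dicarbonyl compound.

Take the left side along its chain. C5 carries a methyl group and a double bond to O2, and that end of the molecule is a ketone. C5 is also bonded to C8, a carbon with one hydrogen, and C8 has a double bond to C6, which bears one hydrogen too. C6 holds O4 by a single bond, and O4 is bonded to Si3. Across the double bond between C8 and C6, the atoms C5 and O4 stand cis as drawn. Si3 carries two hydrogens and a pyridine ring, attached through the ring carbon next to the ring nitrogen. That ring lies outside the labelled atoms, and none of its bonds changes in this step. The chain O2, C5, C8, C6, O4 has an oxygen at each end, and Si3 is bonded to one of the two.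

Now the changes. O2-Si3 forms and O4-Si3 breaks, and the silicon keeps its two hydrogens and its pyridine ring. The chain between the oxygens changes as well. C5-C8 rises to a double bond, and C6-O4 rises to a double bond. O2-C5 drops to a single bond, and C8-C6 drops to a single bond. What is new on the right is a silyl enol ether at C5, which keeps its methyl group, and an aldehyde at C6, which keeps its hydrogen. Across the new double bond, O2 and C6 stand cis as drawn.

Both barriers are electronic energies in the gas phase, counted from the reactant at its lowest located minimum, on geometries from B3LYP-D3(BJ)/def2-SVP. -1.2 kcal/mol: by so much this step's barrier moves from M06-2X/def2-TZVP, 7.4 kcal/mol, to ωB97M-V/def2-TZVP, 6.2 kcal/mol. That move has a median of -1.4 kcal/mol in its class (49 steps computed alike) and runs from -1.9 kcal/mol to -0.8 kcal/mol in eight of ten: this step lies inside that span. For a next step of this class computed alike: add the class's median to the barrier at M06-2X/def2-TZVP and allow for 0.6 kcal/mol: so near the sum came to the barrier at ωB97M-V/def2-TZVP in eight of ten or more of these steps. For this step the sum is 6.0 kcal/mol and the barrier at ωB97M-V/def2-TZVP 6.2 kcal/mol: 0.2 kcal/mol apart, within the allowance.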